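Groups first, as drawn in `F/[CH:3]=[CH:6]/[CH:9]=[CH2:5].O=C[C:7](F)=[CH2:2]>>O=C[C@:7]1(F)[CH2:5][CH:9]=[CH:6][C@@H:3](F)[CH2:2]1`. On the four-carbon chain, C3 carries a fluorine and C5 is a plain methylene end, with C6 and C9 between them bearing hydrogen alone. On the other molecule, C7 carries both a fluorine and the formyl group, and C2 is a methylene end. The drawing pairs C5 with C7 and C3 with C2, so each new bond joins a methylene end to a carbon with fluorine on it.

As drawn, from left to right, this step is a Diels-Alder reaction.

Two bonds form, C5-C7 and C3-C2, and a ring of six atoms closes in the product. C9-C6 rises to a double bond. C5-C9 drops to a single bond, and so do C6-C3 and C7-C2. The formyl group stays on C7, and the product keeps a fluorine on C3 and a fluorine on C7.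

The saddle point and the minima on both sides were optimised at B3LYP-D3(BJ)/def2-SVP, in the gas phase. Every other level is a single point on those geometries. At the saddle point the reacting atoms form a ring of six atoms, and the shape is exo, with the formyl group s-cis to the C7-C2 double bond.

Open questions for these notes: how high is the barrier at each level, what does the reaction energy come to, and how far does each single-point barrier lie from the barrier of the geometry's own level?

Convention from here on: unless the sentence names something else, read every energy as electronic energy at B3LYP-D3(BJ)/def2-SVP in the gas phase and every barrier as measured from the separated molecules.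

On the optimised structures the calculation starts from a barrier that comes to 10.8 kcal/mol in electronic energy above the separated molecules at B3LYP-D3(BJ)/def2-SVP in the gas phase. The next single point brings a barrier that comes to 13.2 kcal/mol in electronic energy above the separated molecules at M06-2X/6-31G(d)//B3LYP-D3(BJ)/def2-SVP in the gas phase. The remaining one brings a barrier that comes to 17.6 kcal/mol in electronic energy above the separated molecules at ωB97M-V/def2-TZVP//B3LYP-D3(BJ)/def2-SVP in the gas phase.

Now the step from end to end, same order of levels. The optimised minima give a reaction energy that comes to -46.0 kcal/mol in electronic energy between the separate, relaxed molecules of the two sides at B3LYP-D3(BJ)/def2-SVP in the gas phase. The next single points yield a reaction energy that comes to -52.3 kcal/mol in electronic energy between the separate, relaxed molecules of the two sides at M06-2X/6-31G(d)//B3LYP-D3(BJ)/def2-SVP in the gas phase. The remaining ones yield a reaction energy that comes to -48.8 kcal/mol in electronic energy between the separate, relaxed molecules of the two sides at ωB97M-V/def2-TZVP//B3LYP-D3(BJ)/def2-SVP in the gas phase.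

Back to the saddle point, for the shifts against the geometry's own level. Taking the levels in the same order, from B3LYP-D3(BJ)/def2-SVP to M06-2X/6-31G(d)//B3LYP-D3(BJ)/def2-SVP the barrier, counted from the separated molecules, rises by 2.4 kcal/mol; both barriers are in electronic energy in the gas phase. For the remaining level, from B3LYP-D3(BJ)/def2-SVP to ωB97M-V/def2-TZVP//B3LYP-D3(BJ)/def2-SVP the barrier, counted from the separated molecules, rises by 6.8 kcal/mol; both barriers are in electronic energy in the gas phase.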